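A: The forecaster saw `c1coc([SiH2:3][CH2:8][C:1]#[N:9])c1>>c1coc([SiH2:3][N:9]=[C:1]=[CH2:8])c1` and expected Si3 to bridge C8 and N9 at the saddle point.

B: The step drawn here, read from left to right, is a 1,3 shift of silicon from carbon to nitrogen in alpha-silyl nitriles. What has to change, going only by the drawing?

A: On the left, Si3 sits on C8, C8 is joined to C1, and C1 carries a triple bond to N9. On the right, Si3 sits on N9, and C1 stands between two double bonds. So Si3-C8 breaks and Si3-N9 forms, while C8-C1 rises to a double bond. The furyl group stays on silicon in both drawings.

B: What reasoning led the forecaster toward a barrier?

A: The forecaster reasoned that silicon readily expands its coordination. It argued that the furyl group would make silicon more electrophilic and ease the bridging somewhat.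

B: And what would stand against that help?

A: The forecaster judged the nitrile nitrogen a weak nucleophile. A forced angle at silicon should also add to the cost. It reasoned that these costs would offset part of the help from silicon.

B: What about the look of the saddle point?

A: The forecaster assumed that the product would lie close in energy to the reactant, perhaps slightly above it. It concluded that the transition state should be central.

B: And the two bonds to silicon?

A: The forecaster pictured Si3-C8 stretched considerably from its normal value. It expected Si3-N9 to stay well short of its final value.

B: Then let us turn to the calculation. On what footing do the energies stand?

A: What follows is free energy (harmonic, 1 atm) at ωB97M-V/def2-TZVP on geometries from B3LYP-D3(BJ)/def2-SVP in the gas phase, with each barrier counted from the reactant at its lowest located minimum, wherever nothing else is named.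

B: How high is the climb?

A: The calculation gives a barrier of 49.9 kcal/mol at ωB97M-V/def2-TZVP//B3LYP-D3(BJ)/def2-SVP in the gas phase, in free energy (harmonic, 1 atm), above the reactant at its lowest located minimum. The blind forecast of 33.0 kcal/mol for the barrier in free energy (harmonic, 1 atm) above the reactant at its lowest located minimum at ωB97M-V/def2-TZVP//B3LYP-D3(BJ)/def2-SVP in the gas phase turned out 16.9 kcal/mol too low.

B: And the overall step?

A: It carries a reaction energy of 8.6 kcal/mol at ωB97M-V/def2-TZVP//B3LYP-D3(BJ)/def2-SVP in the gas phase, in free energy (harmonic, 1 atm), between the reactant and the product, each at its lowest located minimum. At this level, the product lies further above the reactant than the forecaster assumed.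

B: What kind of saddle point is this?

A: The optimised structure has a single imaginary frequency of 412i cm-1. The path has a single stage.

B: How is the motion in that mode shared out?

A: Of the stretching of the two forming and breaking bonds in the imaginary mode, Si3-N9 makes up 50%, and of the stretching of the two forming and breaking bonds in the imaginary mode, Si3-C8 makes up 50%.

B: What about the bond that breaks?

A: The calculation places Si3-C8 at 1.91 Å at the reactant end of the path and Si3-C8 at 2.35 Å at the transition state. The forecast of 2.30 Å for Si3-C8 turned out 0.05 Å too short, which counts as a hit.

B: And the bond that forms?

A: The computed path has Si3-N9 at 1.76 Å at the product end of the path and Si3-N9 at 2.23 Å at the transition state. The forecast of 2.10 Å for Si3-N9 turned out 0.13 Å too short, which counts as a hit.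

B: What do the bond orders and charges add?

A: Charges are IAO charges and bond orders are Wiberg bond orders in the IAO basis, at B3LYP-D3(BJ)/def2-SVP. The saddle point carries a bond order of 0.24 for Si3-N9 at the transition state and a bond order of 0.27 for Si3-C8. In the carbon and nitrogen chain it carries a bond order of 1.31 for C8-C1 and a bond order of 2.34 for C1-N9.

B: Where does the charge sit on silicon and nitrogen?

A: Silicon has 0.82 e on Si3 at the reactant end of the path and 0.97 e on Si3 at the transition state. Nitrogen has -0.25 e on N9 at the reactant end of the path and -0.36 e on N9 at the transition state.

B: How far have the two bonds to silicon come at the saddle point?

A: Si3-N9 stands at 27% of its change in bond order, and Si3-C8 stands at 71% of its change in bond order. The two forming and breaking bonds have made 49% of their change in bond order on average. The same structure has a synchronicity of 0.55 at the transition state. The blind forecast that the transition state would be central holds: the transition state is central.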